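Which bonds have to be made and broken in `N[C@H:4]([OH:2])[C@@H:9](N)[CH:7]=O>>N/[CH:4]=[CH:9]\N.O=[CH:7][OH:2]`?

What changes in this step is this: a carbon-oxygen bond forms, a carbon-carbon bond breaks, a carbon-oxygen bond breaks and a carbon-carbon single bond becomes a double bond; the class of this step holds steps that start from one molecule, taken from two public data sets and computed anew, that share one pattern of such changes with it. The sorting looks at the changing bonds and at which of them share an atom, at nothing beyond in the molecule; the members hold up to 10 non-hydrogen atoms.

What is the reactant? It is one open chain of three carbons, C4, C9 and C7, with no ring as drawn. C4 carries an amino group, the hydroxyl oxygen O2 and one hydrogen, and it is joined to C9. C9 carries a second amino group and one hydrogen, and it is joined to C7. C7 is the carbon of an aldehyde group, with its carbonyl oxygen and one hydrogen. C4 and C9 are both stereocentres as drawn.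

Which bonds change between these atoms? C4-O2 breaks, and O2 is bound to C7 through the new bond C7-O2. C9-C7 breaks, which parts the carbon chain. C4-C9 rises to a double bond. At the saddle point the reacting atoms C4, O2, C7 and C9 form a ring of four atoms.

What comes out? Two molecules do. One is an alkene in which C4 and C9 each bear an amino group and one hydrogen, with the amino groups cis as drawn. The other is formic acid, in which C7 bears the carbonyl oxygen, the hydroxyl oxygen O2 and one hydrogen.

On geometries from B3LYP-D3(BJ)/def2-SVP throughout: electronic energies in the gas phase, with barriers from the minimum at the reactant end of the path.

This step's barrier reads 46.6 kcal/mol at B3LYP-D3(BJ)/def2-SVP and 46.9 kcal/mol at ωB97M-V/def2-TZVP, a move by +0.3 kcal/mol. Of its class 343 steps are computed alike: for them that move has a median of +3.6 kcal/mol, and eight of ten lie between +0.9 kcal/mol and +6.6 kcal/mol: this step lies under the lower end of that span. For a next step computed alike expect the barrier at ωB97M-V/def2-TZVP within 3.0 kcal/mol of its barrier at B3LYP-D3(BJ)/def2-SVP plus the class's median: the sum lay that near in eight of ten or more of the steps counted. Taken as it is, this step's barrier at B3LYP-D3(BJ)/def2-SVP misses the one at ωB97M-V/def2-TZVP by 0.3 kcal/mol; the sum with the median, 50.2 kcal/mol, is 3.3 kcal/mol off, outside the allowance; for this one step adding the median widens the miss. This step belongs to the 343 steps counted.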